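The groups on the reacting atoms can be read directly from the drawing of the step, `COC(=O)[C:9]#[N+:5][N-:3]C.C[C:4]#[C:8]c1ccoc1>>COC(=O)[c:9]1[n:5][n:3](C)[c:8](-c2ccoc2)[c:4]1C`. On the left stands `COC(=O)[C:9]#[N+:5][N-:3]C`. Its chain of reacting atoms runs C9, N5, N3: C9 carries the methyl ester group and is joined to N5 by a triple bond, N5 bears the formal positive charge, and N3 bears the formal negative charge and a methyl group. The other reactant is `C[C:4]#[C:8]c1ccoc1`, whose triple bond links C4, which carries a methyl group, to C8, which carries a furan ring. As drawn, from left to right, this step is a 1,3-dipolar cycloaddition of a nitrile imine to an alkyne.

The drawn product is `COC(=O)[c:9]1[n:5][n:3](C)[c:8](-c2ccoc2)[c:4]1C`. A new five-membered ring stands in it, and the furan ring is attached to that ring as a substituent. Two bonds form: C9-C4 joins the carbon bearing the ester group to the carbon bearing a methyl group, and N3-C8 joins the nitrogen bearing a methyl group to the carbon bearing the furan ring. Each of these four atoms keeps its substituent. C9 and N5, and likewise C4 and C8, are neighbours in the new ring, and the product's drawing shows them joined by ring bonds in place of the triple bonds of the partners.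

Three matters are open for the calculation: where the transition state lies, how high the barrier is, and how far the forming bonds have come there. In what follows, the level is B3LYP-D3(BJ)/def2-SVP in the gas phase, the energies are given in electronic energy and a barrier is counted from the complex of the two partners, unless something else is named. Also, by bond order is meant the Wiberg bond order in the IAO basis, by charge the IAO charge. Along the path the bonds change in one stage.

Where does the transition state lie? The transition state lies at 20% of the stretch of the path in which the bonds change. How high is the barrier? The climb comes out as an 11.6 kcal/mol barrier at B3LYP-D3(BJ)/def2-SVP in the gas phase, in electronic energy, above the complex of the two partners. Next to this comes a 13.3 kcal/mol barrier at ωB97M-V/def2-TZVP//B3LYP-D3(BJ)/def2-SVP in the gas phase, in electronic energy, above the complex of the two partners. How far have the two forming bonds come at that point? At the transition state the two forming bonds stand, on average, at 15% of their change in bond order; under 40% counts as early and over 60% as late, so it is early; the per cent of the stretch measures something else, the place on the way.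

The pairs to look at along the path are C9 with C4 and N3 with C8. 24% into the stretch of the path in which the bonds change, the electronic energy at B3LYP-D3(BJ)/def2-SVP in the gas phase stands at 11.3 kcal/mol above the complex of the two partners; C9-C4 is 2.25 Å long (bond order 0.29), N3-C8 is 2.44 Å long (0.19). Then the same pairs, C9 with C4 and N3 with C8, are read once more. 98% into that stretch the energy stands at -74.9 kcal/mol; C9-C4 is 1.47 Å long (bond order 1.22), N3-C8 is 1.49 Å long (1.11). The point at 98% of that stretch is not the path's end: its energy stands 28.8 kcal/mol above the minimum at the product end of the path. The calculation arrives at a -103.7 kcal/mol reaction energy at B3LYP-D3(BJ)/def2-SVP in the gas phase, in electronic energy, between the minima at the two ends of the path.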